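Bonds to make and break, by label, in `[CH3:5][OH:3].N#Cc1ccc([C:2](C2CC2)=[O:8])cc1>>[CH2:5]=[O:3].N#Cc1ccc([C@H:2](C2CC2)[OH:8])cc1`: H5-C2 and H3-O8 form, H5-C5 and O3-H3 break.

As drawn, from left to right, this step is an uncatalysed transfer of two hydrogens from an alcohol to a carbonyl group.

The left partner is methanol, `[CH3:5][OH:3]`. C5 is its carbon and carries three hydrogens, H5 among them; O3 is its oxygen and carries H3. C5-O3 is drawn as a single bond. The second molecule, `N#Cc1ccc([C:2](=[O:8])C2CC2)cc1`, is a ketone, with C2 as the carbonyl carbon and O8 as the carbonyl oxygen. C2-O8 is drawn as a double bond. Beside O8, C2 carries two carbon groups: a cyclopropyl group and a benzene ring, and that benzene ring bears a cyano group para to C2. The left side holds these two molecules and nothing else.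

Each hydrogen crosses between the two molecules: H5 passes from carbon to carbon, from C5 to C2, and H3 passes from oxygen to oxygen, from O3 to O8. The cyclopropyl group, the benzene ring and the cyano group keep all their bonds as drawn.

On the right, C5-O3 rises to a double bond, which makes formaldehyde, `[CH2:5]=[O:3]`, with two hydrogens left on C5. C2-O8 drops to a single bond, which makes the secondary alcohol `N#Cc1ccc([C@@H:2]([OH:8])C2CC2)cc1`. C2 now bears the former H5, and O8 now bears the former H3 as a hydroxyl group. With four different groups on it, C2 is a new stereocentre, and the product is drawn with one configuration there.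

Geometries from B3LYP-D3(BJ)/def2-SVP; on them electronic energies in the gas phase, barriers from the separated molecules.

This step's barrier is 30.4 kcal/mol at B3LYP/def2-SVP and 25.0 kcal/mol at B3LYP-D3(BJ)/def2-SVP: it moves by -5.4 kcal/mol.

Of its class 38 steps are computed alike: for them that move has a median of -4.9 kcal/mol, and eight of ten lie between -7.0 kcal/mol and -4.0 kcal/mol: this step lies inside that span.

Add the class's median to a barrier at B3LYP/def2-SVP: in eight of ten or more of these steps the sum lay within 2.1 kcal/mol of the barrier at B3LYP-D3(BJ)/def2-SVP; on a next step of the class allow for as much.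

For this step too the sum came within the allowance: 25.5 kcal/mol, 0.5 kcal/mol from its barrier at B3LYP-D3(BJ)/def2-SVP. With the geometries unchanged, a better level, ωB97M-V/def2-TZVP, gives this step a barrier of 33.7 kcal/mol.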